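In the reaction `C[C:8]#[N+:3][CH-:2][C:7](C1OCCO1)=[CH2:6]>>C[C:8]1=[N:3][CH:2]=[C:7](C2OCCO2)[CH2:6]1`, a methyl group sits on C8 and a dioxolane ring sits on C7, attached through the ring carbon that lies between its two oxygen atoms. As drawn, from left to right, this step is a 1,5-electrocyclisation of a C-vinyl nitrile ylide. The reactant `[CH2:6]=[C:7]([CH-:2][N+:3]#[C:8]C)C1OCCO1` is an open chain whose backbone runs through C8, N3, C2, C7 and C6. It carries a formal positive charge on N3 and a formal negative charge on C2, which bears one hydrogen. N3 is joined to C8 by a triple bond, and C7 is joined to C6, a methylene end, by a double bond. The two atoms that meet, C8 and C6, are the ends of that backbone: C8 bears no hydrogen, C6 bears two. The product `C[C:8]1=[N:3][CH:2]=[C:7](C2OCCO2)[CH2:6]1` has no formal charges and contains a new five-membered ring of four carbons and one nitrogen, with two double bonds in it. C8-C6 is the new bond, and it closes this ring. No bond between two atoms is lost. C8-N3, a triple bond in the reactant, is a double bond in the product. C7-C6 drops to a single bond, and C2-C7 rises to a double bond. The comparison is of electronic energies in the gas phase; reaction energies are differences between the reactant and the product, each at its lowest located minimum; only the level of the energy changes: the geometries are those of B3LYP-D3(BJ)/def2-SVP. The reaction energy of this step is -47.2 kcal/mol at M06-2X/def2-TZVP, -51.5 kcal/mol at ωB97M-V/def2-TZVP: a shift of -4.3 kcal/mol. Within the class, over 99 counted steps, the median shift is -3.9 kcal/mol and eight of ten fall between -4.2 kcal/mol and -3.2 kcal/mol; among those counted, this step lies under that span. With a further step of this class in hand, its reaction energy at M06-2X/def2-TZVP less 3.9 kcal/mol stands for the one at ωB97M-V/def2-TZVP, usually to within 0.7 kcal/mol, as far as that span reaches from the median; such a margin covers the move from one level to the other and says nothing of the error left at the second. Worked on this step, -47.2 kcal/mol less 3.9 kcal/mol makes -51.1 kcal/mol, where ωB97M-V/def2-TZVP gives -51.5 kcal/mol; 0.4 kcal/mol apart, inside the margin; a step beyond the span's end nearer the median can still lie inside the margin, which is the span's longer side.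

How often such an estimate holds was counted on some computed cases of the class; for further cases it may hold less often.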